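Start with what is drawn. The three-nitrogen partner `C/[N:2]=[N+:9](\C)[N-:5]C(=O)C(F)(F)F` has a methyl on N2, a methyl on N9 and a trifluoroacetyl group on N5, with the formal plus on N9 and the formal minus on N5. The alkene `C[CH:8]=[CH2:4]` has a methyl on C8, and C4 is the bare methylene end. The whole reaction as drawn is `C/[N:2]=[N+:9](\C)[N-:5]C(=O)C(F)(F)F.C[CH:8]=[CH2:4]>>C[N:2]1[N:9](C)[N:5](C(=O)C(F)(F)F)[C@@H:8](C)[CH2:4]1`. N2-C4 and N5-C8 form, and the product carries a ring of five atoms: N2, N9, N5, C8 and C4.

The second member keeps the same three-nitrogen partner and takes the alkene `COC[CH:8]=[CH2:4]`. So the one change is methyl to methoxymethyl on C8, an atom that gains a bond, and the ether oxygen stands one carbon away from C8.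

The forecaster expected that oxygen to pull only slightly on the alkene. It judged that effect to be minor. The forecaster reasoned that contact between the group on C8 and the rest of the assembled endo transition state would count for more. It argued that the methoxymethyl group would pick up more attraction there than a methyl group. The forecaster assumed that such contacts would be absent from the separated molecules. The forecaster concluded that the methoxymethyl member would have the lower barrier, and it guessed a figure for the gap.

What follows is electronic energy at ωB97M-V/def2-TZVP on geometries from B3LYP-D3(BJ)/def2-SVP in the gas phase wherever nothing else is named, with each barrier counted from the separated molecules. Direction of the effect: the blind forecast that the methoxymethyl member would have the lower barrier holds: the barrier in electronic energy above the separated molecules at ωB97M-V/def2-TZVP//B3LYP-D3(BJ)/def2-SVP in the gas phase for the methyl member, 12.1 kcal/mol, is higher than that for the methoxymethyl member, 10.4 kcal/mol. The blind forecast of 1.5 kcal/mol for the gap by which the methoxymethyl member would lie below the other, both barriers taken in electronic energy above the separated molecules at ωB97M-V/def2-TZVP//B3LYP-D3(BJ)/def2-SVP in the gas phase, came out 0.2 kcal/mol too small, which counts as a hit. Going from one member to the other, the barrier in electronic energy above the separated molecules at ωB97M-V/def2-TZVP//B3LYP-D3(BJ)/def2-SVP in the gas phase of the methoxymethyl member lies 1.7 kcal/mol below that of the methyl member.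

Now the two transition states, each with five reacting atoms in its ring and each endo. The group stands on C8. The bond to ask about next is N5-C8. By bond order is meant the Wiberg bond order in the IAO basis, at B3LYP-D3(BJ)/def2-SVP. The two members are about the same in the N5-C8 distance, the mean share of their change in bond order that the two forming bonds have made and the synchronicity, all at the transition state.

Next, the two forming bonds inside each saddle point, set side by side. N5-C8 at the transition state of the methyl member, 2.18 Å, is longer than N2-C4, 2.11 Å. For the other member, N2-C4 at the transition state of the methoxymethyl member, 2.08 Å, is shorter than N5-C8, 2.15 Å.

As for the position on the path, the transition state is early in both members.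

Then the end of the step, the closed ring: the reaction energy in electronic energy between the separate, relaxed molecules of the two sides at ωB97M-V/def2-TZVP//B3LYP-D3(BJ)/def2-SVP in the gas phase for the methoxymethyl member, -51.9 kcal/mol, is lower than that for the methyl member, -50.6 kcal/mol.

One more pair of barriers to keep in these notes: the barrier in electronic energy above the separated molecules at B3LYP-D3(BJ)/def2-SVP in the gas phase for the methoxymethyl member, 2.7 kcal/mol, is lower than that for the methyl member, 5.0 kcal/mol.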